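`FC(F)(F)c1ccc([C:8]#[N+:6][CH2-:4])cc1.FC(F)(F)[C:9]#[N:2]`

Two bonds have to be made in this step, C8-C9 and C4-N2, and the drawing marks none as broken. Here is the reaction as drawn, and keep your eye on the labels: `FC(F)(F)c1ccc([C:8]#[N+:6][CH2-:4])cc1.FC(F)(F)[C:9]#[N:2]>>FC(F)(F)c1ccc([C:8]2=[N:6][CH2:4][N:2]=[C:9]2C(F)(F)F)cc1`. Start on the left. In the first molecule you see a chain of three labelled atoms: C8, then N6, then the methylene end C4. C8 is triply bonded to N6 and also carries a benzene ring, N6 carries the formal positive charge, and C4 carries the formal negative charge. That benzene ring has a trifluoromethyl group at its para position, and none of the atoms of this group bears a label. The second molecule is a cyano group, C9 triply bonded to N2, with another trifluoromethyl group on C9. Now go to the right-hand side and read round the new ring: you meet C8, N6, C4, N2 and C9, and then you are back at C8. C4 is bonded to both nitrogens there, N6 and N2. You will find C8 and N6 drawn with a double bond, and C9 and N2 as well, and neither formal charge remains. The product as drawn holds a five-membered ring.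

As drawn, from left to right, this step is a 1,3-dipolar cycloaddition of a nitrile ylide to a cyano group.

Take two conventions along with you. Throughout, energies are given in electronic energy at B3LYP-D3(BJ)/def2-SVP in the gas phase and a barrier is counted from the complex of the two partners, unless something else is named. For the bonds, charges are IAO charges and bond orders are Wiberg bond orders in the IAO basis.

Where do C8-C9 and C4-N2 stand at the first point worth looking at? At 2% of the stretch of the path in which the bonds change, the electronic energy at B3LYP-D3(BJ)/def2-SVP in the gas phase is 1.1 kcal/mol above the complex of the two partners, with C8-C9 at 2.51 Å (bond order 0.12), C4-N2 at 2.85 Å (0.06).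

Where does the transition state lie? The transition state comes at 30% of the stretch of the path in which the bonds change. How far have the bond changes come there? Judged by how far the bond changes have come at the transition state, 18% on average (under 40% early, over 60% late), the transition state is early; the per cent of the stretch says where it lies on the way, which is another measure. The path runs in one stage.

How high is the barrier that you have to cross? The calculation gives a barrier that comes to 2.3 kcal/mol above the complex of the two partners, in electronic energy at B3LYP-D3(BJ)/def2-SVP in the gas phase. Next to it stands a barrier that comes to 3.8 kcal/mol above the complex of the two partners, in electronic energy at ωB97M-V/def2-TZVP//B3LYP-D3(BJ)/def2-SVP in the gas phase.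

And where do C8-C9 and C4-N2 stand at the next point you should look at? At 51% of the stretch of the path in which the bonds change, the electronic energy at B3LYP-D3(BJ)/def2-SVP in the gas phase is 1.0 kcal/mol below the complex of the two partners, with C8-C9 at 2.03 Å (bond order 0.48), C4-N2 at 2.28 Å (0.36). The point at 51% of that stretch is not the path's end: its energy stands 62.0 kcal/mol above the minimum at the product end of the path. The calculation finds a reaction energy of -63.0 kcal/mol between the minima at the two ends of the path, in electronic energy at B3LYP-D3(BJ)/def2-SVP in the gas phase.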